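Bonds to make and break, by the labels of `C[C:9]#[N+:7][N-:1][C:3](C(F)(F)F)=[CH2:5]>>C[C:9]1=[N:7][N:1]=[C:3](C(F)(F)F)[CH2:5]1`: C9-C5 has to form, C9-N7 has to give up its triple bond, and C3-C5 has to give up its double bond. The step drawn here, read from left to right, is a 1,5-electrocyclisation of an N-vinyl nitrile imine.

The reactant is one open chain, neutral overall but drawn with two formal charges. Reading along it: C9 carries a methyl group and is triple-bonded to N7; N7 carries the formal positive charge and is joined to N1; N1 carries the formal negative charge and is joined to C3. C3 bears a trifluoromethyl group and is double-bonded to C5, and C5 is the methylene end of the chain. The chain therefore has two carbon ends, C9 and C5, and those are the atoms that get joined.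

C9-C5 forms and closes the ring. In the same step C9-N7 goes from triple to double, C3-C5 drops to a single bond, and N1-C3 rises to a double bond. N1 and N7 stay linked, drawn with a single bond on both sides of the arrow. No atom enters or leaves, and the methyl and trifluoromethyl groups stay on C9 and C3.

New in the product: a five-membered ring of C9, N7, N1, C3 and C5, carrying no formal charges, with the methylene C5 as its one saturated ring atom, set between the carbon bearing the methyl group and the carbon bearing the trifluoromethyl group.

Geometries from B3LYP-D3(BJ)/def2-SVP; on them electronic energies in the gas phase, barriers from the reactant at its lowest located minimum. The barrier of this step: 21.4 kcal/mol at M06-2X/def2-TZVP; 17.1 kcal/mol at ωB97M-V/def2-TZVP; the move, -4.3 kcal/mol. The 52 steps of its class computed alike show -4.8 kcal/mol in the median for that change, eight of ten between -5.1 kcal/mol and -3.7 kcal/mol: this step lies inside that span. In eight of ten or more of these steps the class's median, added to the barrier at M06-2X/def2-TZVP, gave the barrier at ωB97M-V/def2-TZVP to within 1.1 kcal/mol: on a next step of the class computed alike allow for that much. This step's own sum, 16.6 kcal/mol, misses its barrier at ωB97M-V/def2-TZVP by 0.5 kcal/mol: within the allowance; without the median added the miss is 4.3 kcal/mol; this step is one of the 52 steps counted.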